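`CC(C)(C)O/[CH:9]=[CH:6]/[CH2:3][B:1](Cl)Cl`

How much does the barrier of this boron step depend on the level of theory?

Let us begin with the drawing, before any number. The reactant is a chain of three carbons. At one end stands C3, a methylene carbon that carries the boron atom B1, and B1 in turn carries two chlorines. In the middle stands C6, joined to C3 by a single bond and to C9 by a double bond. At the other end stands C9, which carries one hydrogen and the oxygen of a tert-butoxy group. Here is the step: `CC(C)(C)O/[CH:9]=[CH:6]/[CH2:3][B:1](Cl)Cl>>CC(C)(C)O[C@H:9]([CH:6]=[CH2:3])[B:1](Cl)Cl`. As drawn, from left to right, this step is a 1,3-borotropic shift of an allylboron compound.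

Compare the two sides and you can read off what has to happen. B1-C3 breaks and B1-C9 forms. C3-C6 rises to a double bond, and C6-C9 drops to a single bond. In the product, C9 carries the oxygen, the boron and a vinyl group.

The saddle point and the minima on both sides were optimised at B3LYP-D3(BJ)/def2-SVP, and each of the other levels you meet here is a single point on those geometries. How high is the barrier, then? How far does that number differ from one level to another? And where does the product lie relative to the reactant?

For the energies that are coming, unless something else is named, an energy here is an electronic energy at B3LYP-D3(BJ)/def2-SVP in the gas phase and a barrier is counted from the reactant at its lowest located minimum. Take the shifts first, one level at a time. Going from B3LYP-D3(BJ)/def2-SVP to ωB97X-D/def2-SVP//B3LYP-D3(BJ)/def2-SVP, in electronic energy in the gas phase, lowers the barrier, counted from the reactant at its lowest located minimum, by 2.5 kcal/mol. Next, going from B3LYP-D3(BJ)/def2-SVP to ωB97X-D/def2-TZVP//B3LYP-D3(BJ)/def2-SVP, in electronic energy in the gas phase, moves the barrier, counted from the reactant at its lowest located minimum, by 1.0 kcal/mol: the two values count as about the same. In the third case, going from B3LYP-D3(BJ)/def2-SVP to ωB97X-D/6-311+G(d,p)//B3LYP-D3(BJ)/def2-SVP, in electronic energy in the gas phase, lowers the barrier, counted from the reactant at its lowest located minimum, by 1.6 kcal/mol. For the last level, going from B3LYP-D3(BJ)/def2-SVP to ωB97M-V/def2-TZVP//B3LYP-D3(BJ)/def2-SVP, in electronic energy in the gas phase, lowers the barrier, counted from the reactant at its lowest located minimum, by 2.7 kcal/mol.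

Now the barriers themselves, starting from the geometry's own level and keeping the same order. The reactant has to pass a 26.9 kcal/mol barrier at B3LYP-D3(BJ)/def2-SVP in the gas phase, in electronic energy, above the reactant at its lowest located minimum. Next in line stands a 24.4 kcal/mol barrier at ωB97X-D/def2-SVP//B3LYP-D3(BJ)/def2-SVP in the gas phase, in electronic energy, above the reactant at its lowest located minimum, and then comes a 25.9 kcal/mol barrier at ωB97X-D/def2-TZVP//B3LYP-D3(BJ)/def2-SVP in the gas phase, in electronic energy, above the reactant at its lowest located minimum. The list goes on with a 25.3 kcal/mol barrier at ωB97X-D/6-311+G(d,p)//B3LYP-D3(BJ)/def2-SVP in the gas phase, in electronic energy, above the reactant at its lowest located minimum. It closes with a 24.2 kcal/mol barrier at ωB97M-V/def2-TZVP//B3LYP-D3(BJ)/def2-SVP in the gas phase, in electronic energy, above the reactant at its lowest located minimum.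

That leaves the product, taken through the levels in the same order. The step carries a reaction energy of 8.5 kcal/mol at B3LYP-D3(BJ)/def2-SVP in the gas phase, in electronic energy, between the reactant and the product, each at its lowest located minimum. Next stands a reaction energy of 8.8 kcal/mol at ωB97X-D/def2-SVP//B3LYP-D3(BJ)/def2-SVP in the gas phase, in electronic energy, between the reactant and the product, each at its lowest located minimum, and then comes a reaction energy of 8.4 kcal/mol at ωB97X-D/def2-TZVP//B3LYP-D3(BJ)/def2-SVP in the gas phase, in electronic energy, between the reactant and the product, each at its lowest located minimum. The third single point brings a reaction energy of 8.0 kcal/mol at ωB97X-D/6-311+G(d,p)//B3LYP-D3(BJ)/def2-SVP in the gas phase, in electronic energy, between the reactant and the product, each at its lowest located minimum. The last entry is a reaction energy of 7.5 kcal/mol at ωB97M-V/def2-TZVP//B3LYP-D3(BJ)/def2-SVP in the gas phase, in electronic energy, between the reactant and the product, each at its lowest located minimum.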